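`C/[C:6](C1OCCO1)=[S+:8]\[O-:3].OC[C:1]#[CH:2]>>C[C@:6]1(C2OCCO2)[S:8][O:3][CH:2]=[C:1]1CO`

`C/[C:6](C1OCCO1)=[S+:8]\[O-:3].FC(F)(F)[C:1]#[CH:2]>>C[C@@:6]1(C2OCCO2)[S:8][O:3][CH:2]=[C:1]1C(F)(F)F`

The two reactions drawn here belong to one class: read from left to right, each is a 1,3-dipolar cycloaddition of a sulfine (a thiocarbonyl oxide) to an alkyne.

The single change between the two structures is the group on C1 of the alkyne: a hydroxymethyl group in the hydroxymethyl member, a trifluoromethyl group in the trifluoromethyl member. The alkyne is propargyl alcohol in the hydroxymethyl member and trifluoropropyne in the trifluoromethyl member; in both, C1 is triply bonded to C2, and C2 bears a hydrogen atom. The sulfine is the same molecule in both reactions. Its sulfur atom S8 carries a formal positive charge and is double-bonded to C6 and singly bonded to O3, which carries a formal negative charge. C6 bears a methyl group and a dioxolane ring, attached through the ring carbon that lies between the two ring oxygen atoms. Two bonds form in both reactions: C6-C1 and O3-C2. No bond breaks outright in the drawing: C6-S8 drops to a single bond, and C1-C2 drops to a double bond. The varied group stands on C1, an atom of the new C6-C1 bond. Each product holds a new five-membered ring running through C6, S8, O3, C2 and C1, with formally neutral sulfur and oxygen and a double bond between C1 and C2. In that ring, C6 bears the methyl group and the dioxolane ring, and C1 bears the hydroxymethyl or the trifluoromethyl group.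

The numbers compared are electronic energies at B3LYP-D3(BJ)/def2-SVP; which barrier is the lower is said only for gaps over 1.0 kcal/mol; both media use one set of geometries, optimised in the gas phase; the two barriers have the same kind of zero: the separated molecules.

In the gas phase the barrier is 11.5 kcal/mol for the hydroxymethyl member and 8.7 kcal/mol for the trifluoromethyl member: the two lie 2.8 kcal/mol apart, and the trifluoromethyl member has the lower barrier.

The hydroxymethyl member comes to a barrier of 13.8 kcal/mol in a conductor-like polarizable continuum model of toluene, the trifluoromethyl member to one of 10.6 kcal/mol: the two lie 3.2 kcal/mol apart, and the trifluoromethyl member has the lower barrier.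

From the gas phase to the conductor-like model of toluene the hydroxymethyl member's barrier moves by +2.3 kcal/mol and the trifluoromethyl member's by +1.9 kcal/mol; with its sign, as the trifluoromethyl member's barrier less the hydroxymethyl member's, the gap reads -2.8 kcal/mol and then -3.2 kcal/mol: a move of 0.4 kcal/mol.

With 562 pairs of 457 reactions of this class counted, barriers move by 1.6 kcal/mol in the median, gaps by 0.2 kcal/mol, each taken without its sign; in eight of ten pairs the gap moves by 0.5 kcal/mol at most; 276 of the pairs have a gap that is called in the gas phase: in the conductor-like model of toluene the order is kept in 243 of these, turned round in none and too close to call in 33; this pair is one of those counted.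

As for a further pair of this class, what the gap is in the gas phase serves as the estimate in the conductor-like model of toluene, and eight of ten stay within 0.5 kcal/mol of that; the barriers themselves move at least twice as far: 1.6 kcal/mol in the median against 0.2 kcal/mol; the 0.5 kcal/mol comes from the spread of the gaps' moves and says nothing of the error of the continuum model.

Worked on this pair: a move of 0.4 kcal/mol, within the allowance of 0.5 kcal/mol; the order of the two holds, with the trifluoromethyl member the lower in the gas phase as in the conductor-like model of toluene.

How often such an estimate holds was counted on some computed cases of the class; for further cases it may hold less often.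

Oxidised sulfur needs a larger basis than def2-SVP. The gas-phase barriers are better taken from ωB97M-V/def2-TZVP, which on the same geometries gives 23.9 kcal/mol for the hydroxymethyl member and 19.8 kcal/mol for the trifluoromethyl member.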